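Notes to self on the chloro-diene plus chloro-enal cycloaddition. Start with what sits where. In `Cl[C:9]1=[CH:1][CH:6]=[CH:3]C1` the diene carbons run C9, C1, C6, C3. A methylene group links C3 back to C9 and so closes the carbocycle. C9 carries a chlorine; C3, C1 and C6 each carry a hydrogen. In `O=C/[CH:7]=[CH:8]/Cl` the reacting atoms are C7 and C8. The aldehyde group hangs on C7, a chlorine on C8, and the two are drawn trans across the double bond.

Now the bookkeeping toward `O=C[C@H:7]1[C@@:9]2(Cl)C[C@H:3]([CH:6]=[CH:1]2)[C@@H:8]1Cl`. C9-C7 forms and C3-C8 forms, so the chlorine-bearing diene end is joined to the aldehyde-bearing carbon, and the unsubstituted diene end to the chlorine-bearing carbon. C9-C1 drops to a single bond, C6-C3 drops to a single bond, C7-C8 drops to a single bond, and C1-C6 rises to a double bond. The product is bicyclic, with the methylene group as a one-carbon bridge between C9 and C3. At the saddle point the reacting atoms form a ring of six atoms, the diene part is s-cis, and the approach is exo.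

All structures, the saddle point and the minima on both sides, were optimised at B3LYP-D3(BJ)/def2-SVP in the gas phase; every other level below is a single point on those structures. Convention for what comes next: unless something else is named, an energy here is an electronic energy at B3LYP-D3(BJ)/def2-SVP in the gas phase, and a barrier is counted from the separated molecules.

How high is the climb at the geometry's own level, and what does the step give back? The optimised structures yield a barrier of 8.0 kcal/mol in electronic energy above the separated molecules at B3LYP-D3(BJ)/def2-SVP in the gas phase. For the two sides the same calculation has a reaction energy of -28.0 kcal/mol in electronic energy between the separate, relaxed molecules of the two sides at B3LYP-D3(BJ)/def2-SVP in the gas phase.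

What does the number become with the same functional name and the other basis set? The single points give a barrier of 13.2 kcal/mol in electronic energy above the separated molecules at B3LYP-D3(BJ)/def2-TZVP//B3LYP-D3(BJ)/def2-SVP in the gas phase. Against the starting value, in electronic energy in the gas phase, the change from B3LYP-D3(BJ)/def2-SVP to B3LYP-D3(BJ)/def2-TZVP//B3LYP-D3(BJ)/def2-SVP raises the barrier, counted from the separated molecules, by 5.2 kcal/mol. Alongside it stands a reaction energy of -20.1 kcal/mol in electronic energy between the separate, relaxed molecules of the two sides at B3LYP-D3(BJ)/def2-TZVP//B3LYP-D3(BJ)/def2-SVP in the gas phase.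

Next name in the list, still with that basis set. Here I note a barrier of 10.4 kcal/mol in electronic energy above the separated molecules at PBE0-D3(BJ)/def2-TZVP//B3LYP-D3(BJ)/def2-SVP in the gas phase. As a shift, in electronic energy in the gas phase, the change from B3LYP-D3(BJ)/def2-SVP to PBE0-D3(BJ)/def2-TZVP//B3LYP-D3(BJ)/def2-SVP raises the barrier, counted from the separated molecules, by 2.4 kcal/mol. Its companion is a reaction energy of -30.4 kcal/mol in electronic energy between the separate, relaxed molecules of the two sides at PBE0-D3(BJ)/def2-TZVP//B3LYP-D3(BJ)/def2-SVP in the gas phase.

Then the third of this basis-set group. This one comes out as a barrier of 15.2 kcal/mol in electronic energy above the separated molecules at M06-2X/def2-TZVP//B3LYP-D3(BJ)/def2-SVP in the gas phase. Written as a shift, in electronic energy in the gas phase, the change from B3LYP-D3(BJ)/def2-SVP to M06-2X/def2-TZVP//B3LYP-D3(BJ)/def2-SVP raises the barrier, counted from the separated molecules, by 7.2 kcal/mol. The two sides are separated by a reaction energy of -27.0 kcal/mol in electronic energy between the separate, relaxed molecules of the two sides at M06-2X/def2-TZVP//B3LYP-D3(BJ)/def2-SVP in the gas phase.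

What about the remaining level, with its own basis set? For the step it has a barrier of 14.9 kcal/mol in electronic energy above the separated molecules at ωB97X-D/6-311+G(d,p)//B3LYP-D3(BJ)/def2-SVP in the gas phase. With it comes a reaction energy of -30.8 kcal/mol in electronic energy between the separate, relaxed molecules of the two sides at ωB97X-D/6-311+G(d,p)//B3LYP-D3(BJ)/def2-SVP in the gas phase. Relative to where the geometry was found, in electronic energy in the gas phase, the change from B3LYP-D3(BJ)/def2-SVP to ωB97X-D/6-311+G(d,p)//B3LYP-D3(BJ)/def2-SVP raises the barrier, counted from the separated molecules, by 7.0 kcal/mol.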